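Which bonds change in `C[C:8]([CH:2]=[CH2:6])=[CH2:5].C[CH:9]=[S:4]>>C[C:8]1=[CH:2][CH2:6][C@@H:9](C)[S:4][CH2:5]1`, and how high is the barrier of this step? C6-C9 and C5-S4 have to be made; C9-S4, C6-C2 and C8-C5 each drop to a single bond, and C2-C8 rises to a double bond. As drawn, from left to right, this step is a hetero-Diels-Alder reaction of a diene with a thiocarbonyl compound. The diene `[CH2:6]=[CH:2][C:8](=[CH2:5])C` is a chain of four carbons, C5, C8, C2 and C6, in which C5 and C6 are methylene ends, C2 bears one hydrogen and C8 bears a methyl group. The thiocarbonyl compound `C[CH:9]=[S:4]` has S4 doubly bonded to C9, which bears a methyl group and one hydrogen. The product `C[C:8]1=[CH:2][CH2:6][C@@H:9](C)[S:4][CH2:5]1` holds a new six-membered ring with one sulfur atom: S4 now stands between C5 and C9, and C9 is a stereocentre bearing C6, S4, its methyl group and its hydrogen. Barriers from the separated molecules, in electronic energy, in the gas phase, on geometries optimised at B3LYP-D3(BJ)/def2-SVP. From B3LYP-D3(BJ)/def2-SVP to ωB97M-V/def2-TZVP this step's barrier goes from 5.4 kcal/mol to 11.6 kcal/mol: by +6.2 kcal/mol. Computed alike, 148 steps of its class show a median move of +6.1 kcal/mol; eight of ten of those steps lie between +3.9 kcal/mol and +7.2 kcal/mol: this step lies inside that span. For a next step computed alike, put the ωB97M-V/def2-TZVP barrier at the B3LYP-D3(BJ)/def2-SVP barrier plus the class's median, allowance 2.2 kcal/mol: eight of ten or more of the counted steps lay inside. If nothing is added, this step's barrier at B3LYP-D3(BJ)/def2-SVP is 6.2 kcal/mol off the one at ωB97M-V/def2-TZVP; the sum comes to 11.5 kcal/mol with the median, 0.1 kcal/mol away: within the allowance. This step is one of the 148 steps counted.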